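In `OC[C@@H:8]1C[N:7]1[CH3:3]>>OC[C:8]1=[N+:7]([CH2-:3])C1.[H][H]`, H3-H8 forms, C3-H3 breaks and C8-H8 breaks. The bonds that change in this step: a hydrogen-hydrogen bond forms, two carbon-hydrogen bonds break and a carbon-nitrogen single bond becomes a double bond; the members of its class, steps that start from one molecule, drawn from two public data sets and recomputed here, share this pattern. In the steps of one class the same bonds change and the same ones share an atom; the members have at most 7 non-hydrogen atoms. The step starts from one molecule and ends in two, a ring compound and dihydrogen. The reactant `[CH3:3][N:7]1C[C@H:8]1CO` is built on a three-membered ring of N7, C8 and an unlabelled methylene carbon. N7 carries the methyl carbon C3 as its third substituent. C3 bears three hydrogens, H3 among them. C8 bears H8 and a hydroxymethyl group, and it is a stereocentre as drawn. C3 and C8 are both bonded to N7, so the two hydrogens that leave stand on carbons separated by that one nitrogen atom. C3-H3 breaks at the methyl group and C8-H8 breaks at the ring, and H3 and H8 leave as one molecule, `[H][H]`, through the new bond H3-H8. What is new in the other product, `[CH2-:3][N+:7]1=[C:8](CO)C1`, is a double bond in the ring, drawn between N7 and C8, and a pair of formal charges. N7 is drawn positive and C3, now a methylene end with two hydrogens, negative. C8 is drawn with the hydroxymethyl group as its one substituent outside the ring. The two barriers are taken from the minimum at the reactant end of the path; one level serves throughout, B3LYP-D3(BJ)/def2-SVP in the gas phase, for geometries and harmonic frequencies too; in this class one molecule passes through the saddle point. To the electronic barrier is added the change in zero-point energy, the energy that a molecule's vibrations keep even at absolute zero. This step's barrier: 84.4 kcal/mol in electronic energy, 78.1 kcal/mol with zero-point energy; the correction is -6.3 kcal/mol. Among 40 steps of this class the correction runs from -6.4 kcal/mol to -5.3 kcal/mol in four cases of five, with -6.0 kcal/mol as its median; the step told here lies inside that range. On a further step of the class take 6.0 kcal/mol off the electronic barrier and keep a margin of 0.7 kcal/mol: that held in at least four of five counted steps. Checked on this step itself: 78.4 kcal/mol from the rule, 78.1 kcal/mol from the calculation, a distance of 0.3 kcal/mol, inside the margin. This step's electronic barrier is better taken from ωB97M-V/def2-TZVP, which on the same geometries gives 92.3 kcal/mol.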